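`F[C:1][F:6].COC(=O)C[C:3]#[C:2]c1ccccc1>>COC(=O)C[C:3]1=[C:2](c2ccccc2)[C:1]1(F)[F:6]`

`[F:6][C:1][F:9].O=[N+]([O-])c1ccc([C:3]#[C:2]c2ccccc2)cc1>>O=[N+]([O-])c1ccc([C:3]2=[C:2](c3ccccc3)[C:1]2([F:6])[F:9])cc1`

One class holds both reactions shown: taken from left to right as drawn, either one is an addition of a singlet carbene to an alkyne (a cyclopropene forms).

Both reactions use the same carbene, difluorocarbene, with C1 as its carbon, and both use an alkyne with a phenyl ring on C2. In the (methoxycarbonyl)methyl member, the left-hand side is that carbene and an alkyne whose other end, C3, carries a methylene carbon joined to a methyl ester. In the 4-nitrophenyl member, the left-hand side is the same carbene and an alkyne whose C3 carries a benzene ring with a nitro group on it. Each right-hand side is a single molecule, a three-membered ring with one double bond and two fluorines on its saturated carbon. In both members, C1-C3 and C1-C2 are new bonds on the right-hand side. C3-C2 is a triple bond on the left and a double bond on the right, so one of its three bonds is gone. The one group that is changed sits directly on C3, an atom whose bonds change, and it stays there on both sides. In the (methoxycarbonyl)methyl member, the methylene carbon is the atom on C3 and the ester group stands on the next carbon along. In the 4-nitrophenyl member, a ring carbon is the atom on C3 and the nitro group stands on the opposite ring carbon.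

Lower means more negative or less positive, and a lower member is named only where the two differ by more than 1.0 kcal/mol; both reaction energies are defined alike: the difference between the separate, relaxed molecules of the two sides, with the left-hand side subtracted; reactants and products keep the structures optimised at B3LYP-D3(BJ)/def2-SVP, at whichever level their energy is computed; neither the kind of energy nor the medium changes: each number is an electronic reaction energy in the gas phase. At B3LYP-D3(BJ)/def2-SVP the (methoxycarbonyl)methyl member shows a reaction energy of -60.3 kcal/mol, the 4-nitrophenyl member one of -56.6 kcal/mol: the (methoxycarbonyl)methyl member is lower in reaction energy by 3.7 kcal/mol. The reaction energies at ωB97M-V/def2-TZVP are -53.4 kcal/mol (the (methoxycarbonyl)methyl member) and -50.9 kcal/mol (the 4-nitrophenyl member): a difference of 2.5 kcal/mol, and the (methoxycarbonyl)methyl member lies lower. The difference, the 4-nitrophenyl member's reaction energy less the (methoxycarbonyl)methyl member's, is itself a reaction energy: that of a formal exchange, the 4-nitrophenyl member's reaction run forwards and the (methoxycarbonyl)methyl member's run backwards. From B3LYP-D3(BJ)/def2-SVP to ωB97M-V/def2-TZVP, +6.9 kcal/mol is the shift of the (methoxycarbonyl)methyl member's reaction energy and +5.7 kcal/mol that of the 4-nitrophenyl member's: the difference goes from +3.7 kcal/mol to +2.5 kcal/mol, a change of 1.2 kcal/mol. For this class the count runs over 249 pairs, which draw on 147 reactions: the median sizes are 6.3 kcal/mol for the shift of a reaction energy and 0.3 kcal/mol for the change of a difference; in eight pairs out of ten the change stays at 0.8 kcal/mol or less; ranking is possible at B3LYP-D3(BJ)/def2-SVP for 101 pairs: at ωB97M-V/def2-TZVP the ranking comes out the same in 72, opposite in none, too close to call in 29; this pair was itself counted for the class. In the case of one more pair from this class, the difference at ωB97M-V/def2-TZVP can be put equal to the one at B3LYP-D3(BJ)/def2-SVP, a rule that is off by 0.8 kcal/mol or less eight times out of ten; of the 101 ranked pairs the ranking survives in 72; one reaction energy alone shifts by 6.3 kcal/mol in the median, at least double the 0.3 kcal/mol of a difference; the accuracy of either level is not what these counts test. In this pair the difference changes by 1.2 kcal/mol, outside the rule's 0.8 kcal/mol; at B3LYP-D3(BJ)/def2-SVP as at ωB97M-V/def2-TZVP, the lower reaction energy belongs to the (methoxycarbonyl)methyl member.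

How often such an estimate holds was counted on some computed cases of the class; for further cases it may hold less often.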